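The step as drawn: `COc1cccc(-c2cccc[n:8]2)c1.[CH2:7]1[O:4][O:2]1>>COc1cccc(-c2cccc[n+:8]2[O-:4])c1.[CH2:7]=[O:2]`. The step drawn here, read from left to right, is an oxidation of a pyridine at nitrogen to its N-oxide by a dioxirane. The pyridine is a six-membered ring with one nitrogen and five carbons. N8 carries no hydrogen and no formal charge. On one side of N8 stands a ring carbon bearing a hydrogen; on the other stands the ring carbon that carries the aryl group, which places that substituent right next to the reacting nitrogen. The aryl group is a benzene ring joined to the pyridine by a single carbon-carbon bond, with a methoxy group meta to that link. The oxidant is the parent dioxirane, a three-membered ring of one carbon and two oxygens. C7 bears two hydrogens and no other substituent, and it is bonded to both O2 and O4, which are also bonded to each other. Neither oxygen carries a formal charge or any group of its own. O4 is the oxygen handed over to the pyridine: N8-O4 forms as a new bond, O4-O2 breaks and O4-C7 breaks. O2-C7 rises to a double bond. The products are formaldehyde and the pyridine with a new oxygen on N8; N8 now bears a formal positive charge and O4 a formal negative charge. Both barriers start from the separated molecules; B3LYP-D3(BJ)/def2-SVP is the level of geometries, harmonic frequencies and energies alike; the gases are ideal, 1 atm each, 298.15 K; in this class two molecules meet at the saddle point. The Gibbs free energy of activation is the electronic barrier plus the changes in zero-point energy and thermal enthalpy, plus the entropy term, which is minus the temperature times the change in entropy. A correction of +13.3 kcal/mol leads from this step's barrier of 3.8 kcal/mol in electronic energy to 17.1 kcal/mol in free energy. +13.0 kcal/mol is the entropy term by itself: where two molecules moved and turned freely, one unit does so at the saddle point, and the rest has become vibration. 33 steps counted for the class: a median correction of +11.9 kcal/mol, four in five between +9.9 kcal/mol and +12.5 kcal/mol; this step's correction lies over that range. With only the electronic barrier of a further step in hand: add 11.9 kcal/mol, keep 2.0 kcal/mol as margin; at least four of five counted steps lay inside. Here: 15.7 kcal/mol by the sum, 17.1 kcal/mol by the calculation: 1.4 kcal/mol apart, inside the margin; the margin is the longer of that range's two sides from the median, so a step beyond the end nearer the median can still lie inside it. This step's electronic barrier is better taken from ωB97M-V/def2-TZVP, which on the same geometries gives 17.0 kcal/mol.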